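Which bonds change in `O=[C:8]=[CH:2]/[CH:1]=[C:7](/c1ccccn1)[CH:4]=[CH2:5]>>O=[C:8]1[CH2:5][CH:4]=[C:7](c2ccccn2)[CH:1]=[CH:2]1`, and what barrier does the calculation give for this step? As drawn, from left to right, this step is a six-electron ring closure of a dienylketene to a cyclohexa-2,4-dienone. C8-C5 is the bond to be made, a new single bond between the ketene carbon C8, which bears the oxygen, and the methylene end C5; no bond has to be broken outright. The open chain of the reactant runs from C8 through C2, C1, C7 and C4 to C5, and across C1-C7 it is drawn with C2 and C4 cis to each other. In the same step, C8-C2 drops to a single bond and C2-C1 rises to a double bond. C1-C7 drops to a single bond and C7-C4 rises to a double bond, while C4-C5 drops to a single bond. C7 carries a pyridyl group, joined through the ring carbon next to the nitrogen. C5 holds two hydrogens, C8 holds none, and C2, C1 and C4 hold one each. The product is a six-membered ring with C8 as its carbonyl carbon and C5 as its methylene carbon. As its zero a barrier has the minimum at the reactant end of the path; every barrier here is an electronic energy at B3LYP-D3(BJ)/def2-SVP; nothing was optimised in a solvent model: the gas-phase geometries are kept, and the energy in such a model is computed on them as they are. This step has a barrier of 6.4 kcal/mol in the gas phase and one of 6.2 kcal/mol in a conductor-like polarizable continuum model of acetonitrile; the shift with the change of medium is -0.2 kcal/mol. With 67 steps of this class counted, a median shift of -0.4 kcal/mol is found, and a span of -0.5 kcal/mol to -0.1 kcal/mol for eight of ten; this step is one of the counted; it lies within that span. With a further step of the class in view, take 0.4 kcal/mol off its barrier in the gas phase to estimate the one in the conductor-like model of acetonitrile; that estimate has a margin of 0.3 kcal/mol, the span's greatest distance from the median; the margin speaks of the shift alone and leaves open whether the continuum model is right; with 0.3 kcal/mol of margin on 0.4 kcal/mol, eight cases of ten share the sign of the shift, while its size runs from -0.5 kcal/mol to -0.1 kcal/mol. Taking this step as the case, 6.4 kcal/mol less 0.4 kcal/mol is 6.0 kcal/mol; the calculation in the conductor-like model of acetonitrile gives 6.2 kcal/mol; the gap, 0.2 kcal/mol, lies inside the margin; the barrier in the gas phase, left as it is, lies just as far from the value computed in the conductor-like model of acetonitrile, 0.2 kcal/mol.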